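Exam question: trace the step `O=C1CC[N+:7](=[CH2:8])[N-:4]1.C/[CH:6]=[CH:1]\[N+](=O)[O-]>>C[C@H:6]1[CH2:8][N:7]2CCC(=O)[N:4]2[C@H:1]1[N+](=O)[O-]` along its path from the reactant end to the product end, and state where the transition state lies and in what order the bonds change.

Answer. At the reactant end stand two partners, `O=C1CC[N+:7](=[CH2:8])[N-:4]1` and `C/[CH:6]=[CH:1]\[N+](=O)[O-]`. The first partner is a five-membered ring that holds a carbonyl group, two methylene groups and two adjacent nitrogen atoms. N7 carries the formal positive charge and a double bond to the methylene carbon C8, while N4 carries the formal negative charge and is bonded to the carbonyl carbon. In the other partner, C6 bears a methyl group, C1 bears the nitro group, and these two carbons share a double bond. As drawn, from left to right, this step is a 1,3-dipolar cycloaddition of an azomethine imine to an alkene.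

The product is drawn as `C[C@H:6]1[CH2:8][N:7]2CCC(=O)[N:4]2[C@H:1]1[N+](=O)[O-]`. Reading the two sides against each other, C8-C6 forms and N4-C1 forms. C8-N7 drops to a single bond, and C6-C1 drops to a single bond. The product as drawn has two five-membered rings that share the nitrogen-nitrogen bond. The methyl group stays on C6, the nitro group stays on C1, and N4 and N7 stay bonded to each other. This path passes through the exo transition state, with the nitro group as the reference group.

Two conventions are needed now. The level is B3LYP-D3(BJ)/def2-SVP in the gas phase, the energies are given in electronic energy and a barrier is counted from the complex of the two partners, unless something else is named. Bond orders are Wiberg bond orders in the IAO basis.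

The atoms to watch are C8 and C6 on one side, N4 and C1 on the other. The calculation has it that the point at 25% of the stretch of the path in which the bonds change has an electronic energy at B3LYP-D3(BJ)/def2-SVP in the gas phase of 15.1 kcal/mol above the complex of the two partners, with 2.33 Å for C8-C6 (bond order 0.21), 2.45 Å for N4-C1 (0.13).

Where does the transition state lie? The transition state is reached at 40% of the stretch of the path in which the bonds change. The climb to it comes to a barrier of 17.4 kcal/mol above the complex of the two partners, in electronic energy at B3LYP-D3(BJ)/def2-SVP in the gas phase. Beside it stands a barrier of 20.6 kcal/mol above the complex of the two partners, in electronic energy at ωB97M-V/def2-TZVP//B3LYP-D3(BJ)/def2-SVP in the gas phase.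

Which of the two new bonds has come further at the transition state? At the transition state, C8-C6 is further along than N4-C1. How far along is the transition state in terms of bond order? The two forming bonds have made 34% of their change in bond order at the transition state, on average: by that measure (under 40% early, over 60% late) it is early; where it lies on the way, in per cent of the stretch, is another measure.

Do the bonds change together or one after the other? Along the path C8-C6 changes before N4-C1. Put in figures, C8-C6 is half changed at 42% of the stretch of the path in which the bonds change, and N4-C1 is half changed at 67% of that stretch. Along the path the bonds change in one stage.

The atoms to look at now are N4 and C1, with C8 and C6 beside them. Next on the path, the point at 97% of the stretch of the path in which the bonds change has an electronic energy at B3LYP-D3(BJ)/def2-SVP in the gas phase of 13.1 kcal/mol below the complex of the two partners, with 1.55 Å for C8-C6 (bond order 0.96), 1.59 Å for N4-C1 (0.92).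

At 97% of that stretch the path is not yet at its end: the energy there lies 17.1 kcal/mol above the minimum at the product end of the path. The step has a reaction energy of -30.2 kcal/mol between the minima at the two ends of the path, in electronic energy at B3LYP-D3(BJ)/def2-SVP in the gas phase.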